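`N#[C:6][CH:2](C[C:1](O)=[O:9])[OH:3]`

Both reactants carry, on C2, a hydroxyl group through O3, a cyano group through C6, and a methylene link that leads to the carboxylic acid carbon C1 with its carbonyl oxygen O9. The hydrogen member is `N#[C:6][CH:2]([OH:3])C[C:1](=[O:9])O` and the methyl member is `C[C:2]([OH:3])([C:6]#N)C[C:1](=[O:9])O`. The one group that varies stands on C2 itself, an atom that gives up a bond in the step. As drawn in `N#[C:6][CH:2](C[C:1](O)=[O:9])[OH:3]>>N#[C:6][C:1](O)(C[CH:2]=[O:3])[OH:9]`, C2-C6 breaks and C1-C6 forms, while O3-H3 breaks and O9-H3 forms. The reacting atoms make up a ring of six atoms at the transition state. In the products `N#[C:6][C:1](O)([OH:9])C[CH:2]=[O:3]` and `C[C:2](=[O:3])C[C:1](O)([OH:9])[C:6]#N`, C2 is a carbonyl carbon and C1 bears two hydroxyl groups and the cyano group.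

The forecaster reasoned that the dominant cost of the path would be the loosening of the cyano group from C2 and the turning of C2 into a carbonyl carbon. It reasoned that a methyl group on the tetrahedral carbon should push the reactant up in energy. The forecaster expected this burden to ease as C2 flattens, and it thought that the methyl group would begin to donate into the developing carbonyl. Any hindrance of the migrating cyano group by the methyl group was expected to count for little. The forecaster therefore expected the methyl member to have the lower barrier.

For the energies, what follows is electronic energy at ωB97M-V/def2-TZVP on geometries from B3LYP-D3(BJ)/def2-SVP in the gas phase wherever nothing else is named, with each barrier counted from the minimum at the reactant end of the path. On the order of the two barriers, the blind forecast that the methyl member would have the lower barrier holds: the barrier in electronic energy above the minimum at the reactant end of the path at ωB97M-V/def2-TZVP//B3LYP-D3(BJ)/def2-SVP in the gas phase for the hydrogen member, 60.6 kcal/mol, is higher than that for the methyl member, 55.3 kcal/mol. The calculation gives the difference directly: the barrier in electronic energy above the minimum at the reactant end of the path at ωB97M-V/def2-TZVP//B3LYP-D3(BJ)/def2-SVP in the gas phase of the methyl member lies 5.3 kcal/mol below that of the hydrogen member. On the size of the gap, the blind forecast of 3.0 kcal/mol for the gap by which the methyl member would lie below the other, both barriers taken in electronic energy above the minimum at the reactant end of the path at ωB97M-V/def2-TZVP//B3LYP-D3(BJ)/def2-SVP in the gas phase, came out 2.3 kcal/mol too small.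

The transition states come next, and by bond order is meant the Wiberg bond order in the IAO basis, at B3LYP-D3(BJ)/def2-SVP. The varied group stands on C2, and the bond of C2 to the cyano carbon is taken up at once. In the calculation, C2-C6 is further along than C1-C6 at the transition state of the hydrogen member, and C2-C6 is further along than C1-C6 at the transition state of the methyl member. Across the pair, the two members are about the same in the mean share of their change in bond order that the four forming and breaking bonds have made, the share of its change in bond order that C1-C6 has made, the share of its change in bond order that C2-C6 has made and the synchronicity, all at the transition state. The other bond at the oxygen on C2 is O3-H3, and here the calculation finds that the share of its change in bond order that O3-H3 has made at the transition state of the methyl member, 67%, is smaller than that at the transition state of the hydrogen member, 77%. Within each member the two bonds to H3 are set side by side: O3-H3 and O9-H3 are about equally far along at the transition state of the hydrogen member, and at the transition state of the methyl member, O3-H3 and O9-H3 are about equally far along. At the receiving oxygen, the share of its change in bond order that O9-H3 has made at the transition state of the hydrogen member, 75%, is larger than that at the transition state of the methyl member, 65%. As for where the step ends, the reaction energy in electronic energy between the minima at the two ends of the path at ωB97M-V/def2-TZVP//B3LYP-D3(BJ)/def2-SVP in the gas phase for the methyl member, 16.2 kcal/mol, is lower than that for the hydrogen member, 20.8 kcal/mol. How does the progress of the proton transfer go with the barrier in this pair? In this pair the lower barrier in electronic energy above the minimum at the reactant end of the path at ωB97M-V/def2-TZVP//B3LYP-D3(BJ)/def2-SVP in the gas phase goes with the smaller share of its change in bond order that O9-H3 has made at the transition state.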